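How far along its path does the saddle point of this step lie, and where does that place the step among others of its class?

At the reactant end of the path, before any bond has started to change, all the atoms belong to one bicyclic molecule, and the step as drawn is `CC(C)(C)[C:5]1=[CH:4][C@H:6]2O[C@@H:8]1[CH:7]=[CH:1]2>>CC(C)(C)[c:5]1[cH:4][cH:6]o[cH:8]1.[CH:1]#[CH:7]`. The step drawn here, read from left to right, is a retro-Diels-Alder loss of an alkyne from a 7-oxanorbornadiene to a furan.

The reactant, `CC(C)(C)[C:5]1=[CH:4][C@@H:6]2[CH:1]=[CH:7][C@H:8]1O2`, is built on a six-membered carbon ring, running C5, C4, C6, C1, C7, C8, and a single oxygen atom bridges C6 and C8. That bridge divides the molecule into two five-membered rings that share the oxygen and the two bridgehead carbons: one runs through C4 and C5, the other through C1 and C7. Each of these rings holds one carbon-carbon double bond, C4-C5 in the one and C7-C1 in the other.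

The reacting atoms carry these groups. C5 bears the tert-butyl group and no hydrogen. C4, C1, C7, C6 and C8 each bear one hydrogen, and C6 and C8 also bear the bridging oxygen. So the two bridgeheads differ: C8 has the substituted C5 as its neighbour, and C6 has C4, which carries hydrogen.

Two bonds break: C6-C1 and C8-C7. These are the two single bonds that tie the C1 and C7 unit to the bridgeheads. Nothing new forms between atoms that were unbonded, and four bonds change their order. C7-C1, a double bond in the reactant, becomes the triple bond of acetylene, `C#C`, which leaves as a molecule of its own. C6-C4 rises to a double bond, C5-C8 rises to a double bond, and C4-C5 drops to a single bond. These three bonds lie in the ring of C4, C5, C6, C8 and the oxygen, which ends as the furan `CC(C)(C)[c:5]1[cH:4][cH:6]o[cH:8]1`. In the furan the tert-butyl group stands on C5, next to C8, and C8 and C6 are the two carbons bonded to the oxygen. C4 lies between C5 and C6.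

Energies are electronic, at B3LYP-D3(BJ)/def2-SVP in the gas phase, counted from the minimum at the reactant end of the path; how far a bond has come means the share made of its change in Wiberg bond order between the path's two ends. The step has a barrier of 37.4 kcal/mol and a reaction energy of +10.7 kcal/mol. At the saddle point C6-C1 measures 2.17 Å (bond order 0.39) and C8-C7 measures 2.16 Å (bond order 0.39). 60%: so far, on the mean, the two breaking bonds have come at the saddle point; over 90 steps of the class, computed alike, the median is 60%, and the middle eight tenths run from 59% to 62%: this step lies at that median. These steps split at their median reaction energy, +11.2 kcal/mol: the less uphill half has its saddle points at a median of 60%, the other half at 61%: within a point of each other: in this class the two halves do not part; this step is of the less uphill half. Over 87 classes computed alike the classes' saddle points lie at a median of 27% in the most downhill third of the classes, by their median reaction energies (-107.9 kcal/mol to -31.5 kcal/mol), of 39% in the middle third and of 51% in the third at the uphill end (-9.5 kcal/mol to +39.7 kcal/mol); this step's class, at +11.2 kcal/mol, stands in the last third; for related steps textbooks know this direction, the more downhill the earlier the saddle point, as the Hammond postulate. Within 2 points of the median of this step's class: there lie eight of ten or more of its steps, and so much a next step of the class has to allow for.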